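The forecaster thought at once of a shift of a carbon substituent from one nitrogen to its neighbour. The structures as drawn are the reactant `C[N-:1][N+:5](=[CH2:6])/[CH:4]=N/N` and the product `C[N:1](/[CH:4]=N/N)[N:5]=[CH2:6]`. In the reactant N5 bears a formal positive charge and N1 a formal negative charge. In the product neither atom is charged.

Which bonds change? N1-C4 forms. C4-N5 breaks. N1 and N5 are bonded to each other on both sides, so the three reacting atoms make a three-membered ring at the saddle point.

What did the forecaster make of the energy? The forecaster reasoned that the loss of the formal charges should put the product below the reactant. It reasoned that the unsaturated carbon could reach both nitrogens at once, and it thought that this would ease the shift. The forecaster held that the small ring and some loss of conjugation in the side arm would still cost energy. On the height of the barrier it guessed a middling value.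

What did it picture for the geometry? The forecaster expected both changing bonds to be stretched beyond ordinary single bonds, and it expected the forming bond to be the longer of the two. The forecaster judged that the transition state would be central.

What do the energies refer to? For everything below, unless something else is named, an energy here is an electronic energy at B3LYP-D3/TZVP in the gas phase, and a barrier is counted from the reactant as the data set optimised it on its own. The energies are the RGD1 data set's own, at B3LYP-D3/TZVP; the set assigned the saddle point to this reaction with a trained classifier and reports no path followed from it at a DFT level; bond orders and charges are ours, at B3LYP-D3(BJ)/def2-SVP on the data set's geometries.

How high is the climb? The calculation gives a barrier of 51.4 kcal/mol in electronic energy at B3LYP-D3/TZVP in the gas phase (above the reactant as the data set optimised it on its own).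

Where does the product lie? The calculation gives a reaction energy of -24.8 kcal/mol in electronic energy at B3LYP-D3/TZVP in the gas phase (between the molecules of the two sides, each as the data set optimised it on its own).

What does the back reaction face? It faces, by the same calculation, a 76.2 kcal/mol reverse barrier in electronic energy at B3LYP-D3/TZVP in the gas phase (above the product as the data set optimised it on its own).

What does the three-membered ring look like? The calculated saddle point has N1-C4 at 1.73 Å and C4-N5 at 1.60 Å at the transition state.

How are the bonds and charges described? Here the charges are IAO charges and the bond orders are of Wiberg's kind, in the IAO basis, at B3LYP-D3(BJ)/def2-SVP on the data set's geometries. The calculation gives N1-C4 with a bond order of 0.53 at the transition state and C4-N5 with a bond order of 0.64. On how much of its change each has made: N1-C4 has made 48% of its change in bond order, and C4-N5 has made 34% of its change in bond order. For the pair, the two forming and breaking bonds have made 41% of their change in bond order on average. The calculation also gives a synchronicity of 0.83 at the transition state.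

What of the methylene group on N5? The calculation gives C6-N5 with a bond order of 1.57 at the transition state.

Where does the charge sit? The calculation puts -0.19 e on N1, 0.15 e on C4 and 0.01 e on N5.

Now the verdicts, one at a time. On the barrier: the blind forecast of 27.0 kcal/mol for the barrier in electronic energy at B3LYP-D3/TZVP in the gas phase (above the reactant as the data set optimised it on its own) came out 24.4 kcal/mol too low.

On the forming bond: the blind forecast of 2.00 Å for N1-C4 at the transition state came out 0.27 Å too long.

On the breaking bond: the forecast of 1.85 Å for C4-N5 came out 0.25 Å too long.

On the character of the saddle point: the blind forecast that the transition state would be central holds: this is a central transition state.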